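`C1CC1[C:9]([CH:1]=[CH2:5])=[CH2:3].[CH2:4]=[CH2:7]`

Student: How far does the barrier of this cycloaddition differ from one level of theory to another?

Tutor: Start with the ring of atoms in which the bonds change. At the saddle point the reacting atoms C9, C1, C5, C4, C7 and C3 form a ring of six. Four of them belong to the diene `C1CC1[C:9]([CH:1]=[CH2:5])=[CH2:3]`, whose C9 carries a cyclopropyl group, and two belong to ethene, `[CH2:4]=[CH2:7]`. Read the changes off the drawings. C5-C4 forms and C3-C7 forms, two new bonds at the two methylene ends of the diene. C5-C1 drops to a single bond, C9-C3 drops to a single bond, and C4-C7 drops to a single bond. C1-C9 rises to a double bond. What results is `C1CC1[C:9]1=[CH:1][CH2:5][CH2:4][CH2:7][CH2:3]1`, with the cyclopropyl group still on C9.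

The saddle point and the minima on both sides were optimised at B3LYP-D3(BJ)/def2-SVP in the gas phase; every other level is a single point on those structures. Before any energy, the convention: unless something else is named, an energy here is an electronic energy at B3LYP-D3(BJ)/def2-SVP in the gas phase, and a barrier is counted from the separated molecules.

What does each of the other three levels do to the barrier, and by how much? Keep the same functional and take the other basis set: set against B3LYP-D3(BJ)/def2-SVP, B3LYP-D3(BJ)/def2-TZVP//B3LYP-D3(BJ)/def2-SVP raises the barrier, counted from the separated molecules, by 3.1 kcal/mol, both in electronic energy in the gas phase. Then come the two levels of the other family. For one of them, set against B3LYP-D3(BJ)/def2-SVP, M06-2X/6-31G(d)//B3LYP-D3(BJ)/def2-SVP raises the barrier, counted from the separated molecules, by 2.0 kcal/mol, both in electronic energy in the gas phase. For its companion, set against B3LYP-D3(BJ)/def2-SVP, M06-2X/6-311+G(d,p)//B3LYP-D3(BJ)/def2-SVP raises the barrier, counted from the separated molecules, by 4.3 kcal/mol, both in electronic energy in the gas phase.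

Now, how high is the barrier itself in each case? The geometry's own level yields a 15.8 kcal/mol barrier in electronic energy above the separated molecules at B3LYP-D3(BJ)/def2-SVP in the gas phase. The single points then give an 18.9 kcal/mol barrier in electronic energy above the separated molecules at B3LYP-D3(BJ)/def2-TZVP//B3LYP-D3(BJ)/def2-SVP in the gas phase. Next in the order stands a 17.9 kcal/mol barrier in electronic energy above the separated molecules at M06-2X/6-31G(d)//B3LYP-D3(BJ)/def2-SVP in the gas phase. The remaining single point comes out as a 20.1 kcal/mol barrier in electronic energy above the separated molecules at M06-2X/6-311+G(d,p)//B3LYP-D3(BJ)/def2-SVP in the gas phase.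

And what is the energy of the whole step from the two molecules to the product? In the optimised structures' own description it is a -49.1 kcal/mol reaction energy in electronic energy between the separate, relaxed molecules of the two sides at B3LYP-D3(BJ)/def2-SVP in the gas phase. With the other basis set the computed value is a -41.3 kcal/mol reaction energy in electronic energy between the separate, relaxed molecules of the two sides at B3LYP-D3(BJ)/def2-TZVP//B3LYP-D3(BJ)/def2-SVP in the gas phase. Then comes a -54.0 kcal/mol reaction energy in electronic energy between the separate, relaxed molecules of the two sides at M06-2X/6-31G(d)//B3LYP-D3(BJ)/def2-SVP in the gas phase. The list closes with a -48.1 kcal/mol reaction energy in electronic energy between the separate, relaxed molecules of the two sides at M06-2X/6-311+G(d,p)//B3LYP-D3(BJ)/def2-SVP in the gas phase.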